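Start at the reactant end of the path, where nothing has changed yet: two partners, each intact, the amine borane `[BH3-][NH3+]` and the aldehyde `COC(=O)OCC=O`. With labels on the reacting atoms, the reaction as drawn is `[BH3-:6][NH3+:3].COC(=O)OC[CH:8]=[O:1]>>[BH2:6][NH2:3].COC(=O)OC[CH2:8][OH:1]`. As drawn, from left to right, this step is a transfer of two hydrogens from an amine borane to a carbonyl group.

Notes on the left side. In the amine borane, boron B6 and nitrogen N3 are joined by a single bond, drawn with a formal minus on B6 and a formal plus on N3. Each of the two atoms carries three hydrogens and nothing else. Only two of those six hydrogens react: H6 on B6 and H3 on N3. The other four stay where they are.

In the aldehyde, C8 is the carbonyl carbon, double-bonded to O1. O1 has no other neighbour. C8 carries one hydrogen of its own and a methylene group. That methylene carbon is bonded to an oxygen of a methyl carbonate group, so the carbonate sits on the carbon next to C8, and its nearest oxygen is two bonds away from C8. The carbonate has a carbonyl of its own, but that group comes through the reaction unchanged.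

Now the bond changes, so I can keep them straight later. Two bonds form: H3-O1 and H6-C8. Two bonds break: H3-N3 and B6-H6. So H3 goes from nitrogen to oxygen, and H6 goes from boron to carbon, both in the same step as drawn. C8-O1 drops to a single bond. B6-N3 is drawn as a single bond on both sides of the arrow, and the formal charges on its two atoms are gone on the right.

On the right stand `[BH2:6][NH2:3]` and `COC(=O)OC[CH2:8][OH:1]`. In the first, B6 and N3 keep two hydrogens each. The second is an alcohol: C8 now bears the former H6 beside its original hydrogen, O1 bears the former H3, and the methylene group with the carbonate on it is untouched.

Energies are electronic, at B3LYP-D3(BJ)/def2-SVP in the gas phase, counted from the complex of the two partners; how far a bond has come means the share made of its change in Wiberg bond order between the path's two ends. 10.4 kcal/mol up to the saddle point, -20.2 kcal/mol from end to end of the path. The saddle point has H3-O1 at 1.38 Å (bond order 0.29), H6-C8 at 1.35 Å (bond order 0.46), H3-N3 at 1.15 Å (bond order 0.60) and B6-H6 at 1.40 Å (bond order 0.46). At the saddle point the four forming and breaking bonds have come 42% of their way on the mean; its class, 97 steps computed alike, has a median of 38%, with eight of ten from 35% to 41%: this step lies at the upper edge of that span, within a point of its end. Up to a reaction energy of -15.3 kcal/mol, their median, these steps make up the more downhill half, with saddle points at a median of 38%; the other half at 39%: within a point of each other: in this class the two halves do not part; this step is of the more downhill half. Three classes, computed alike and ordered by their median reaction energies, each with that median and, behind it, the median of how far the bonds have come at its saddle points: 222 steps of the kind a diimide reduction of an alkene: -71.4 kcal/mol, 21%; this step's own class, 97 steps: -15.3 kcal/mol, 38%; 382 steps of the kind an azide-tetrazole ring closure: +0.9 kcal/mol, 36%. On a next step of this step's class allow for 3 points to either side of the class's median: eight of ten or more of its steps lie within that. At the more reliable ωB97M-V/def2-TZVP the median reaction energy for the azide-tetrazole ring closure would be about -5 kcal/mol in place of +0.9 kcal/mol, so over half of the steps counted for it are downhill, not uphill.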